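`CC[N+:5](=[CH2:2])[O-:1].FC(F)[C:8]1=[CH:4]CCC1`

Two bonds have to be made in this case, C2-C8 and O1-C4, and none has to be broken as drawn: C2-N5 drops to a single bond and C8-C4 drops to a single bond. The reaction as drawn is `CC[N+:5](=[CH2:2])[O-:1].FC(F)[C:8]1=[CH:4]CCC1>>CC[N:5]1[CH2:2][C@:8]2(C(F)F)CCC[C@@H:4]2[O:1]1`. As drawn, from left to right, this step is a 1,3-dipolar cycloaddition of a nitrone to an alkene. The ring that holds the reacting double bond sits under the dipole's middle atom, and the group on that ring's reacting carbon points away from that atom.

The discussion stays with what the structures show and what the calculation gives. The nitrone `[CH2:2]=[N+:5]([O-:1])CC` carries its positive formal charge on N5 and its negative formal charge on O1. N5 also bears an ethyl group and is doubly bonded to C2, a methylene end. The alkene `FC(F)[C:8]1=[CH:4]CCC1` is a ring of five carbons with its double bond between C8 and C4. C8 bears the difluoromethyl group and C4 bears one hydrogen. In the product `CC[N:5]1[CH2:2][C@:8]2(C(F)F)CCC[C@@H:4]2[O:1]1`, a new ring of five atoms runs from O1 through N5, C2, C8 and C4 and back to O1. This ring shares the C8-C4 bond with the carbocycle, and the formal charges are gone. Every atom of the ethyl group and the difluoromethyl group keeps its neighbours as drawn.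

What the drawing leaves open can be put plainly: what lengths and bond orders the two new bonds show along the path, where the transition state lies, and how high it stands. Here the level is B3LYP-D3(BJ)/def2-SVP in the gas phase, energies are told in electronic energy and a barrier is measured from the complex of the two partners, save where something else is named. Bond orders are Wiberg bond orders in the IAO basis.

On the climb, the atoms to look at are C2 and C8, and O1 and C4. Once 24% of the stretch of the path in which the bonds change lies behind, the electronic energy at B3LYP-D3(BJ)/def2-SVP in the gas phase has come to 11.0 kcal/mol above the complex of the two partners; C2-C8 measures 2.51 Å (bond order 0.13), O1-C4 measures 2.34 Å (0.14).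

Where does the transition state lie? The transition state lies at 50% of the stretch of the path in which the bonds change. How high does it stand? The calculation gives a 15.8 kcal/mol barrier above the complex of the two partners, in electronic energy at B3LYP-D3(BJ)/def2-SVP in the gas phase. Beside that value stands a 19.6 kcal/mol barrier above the complex of the two partners, in electronic energy at ωB97M-V/def2-TZVP//B3LYP-D3(BJ)/def2-SVP in the gas phase.

How much of their change in bond order have C2-C8 and O1-C4 made at that saddle point? The two forming bonds have made 39% of their change in bond order at the transition state, on average: by that measure (under 40% early, over 60% late) it is early; where it lies on the way, in per cent of the stretch, is another measure. The path has a single stage.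

Beyond the saddle point, attention stays on C2-C8 and O1-C4. Once 98% of the stretch of the path in which the bonds change lies behind, the electronic energy at B3LYP-D3(BJ)/def2-SVP in the gas phase has come to 13.3 kcal/mol below the complex of the two partners; C2-C8 measures 1.62 Å (bond order 0.92), O1-C4 measures 1.56 Å (0.87). The point at 98% of that stretch is not the path's end: its energy stands 9.8 kcal/mol above the minimum at the product end of the path. The step comes out with a reaction energy that comes to -23.1 kcal/mol between the minima at the two ends of the path, in electronic energy at B3LYP-D3(BJ)/def2-SVP in the gas phase.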